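The reacting atoms sit on a small nitrogen ring and on the methyl group at its nitrogen, and an ethyl group stands on the ring carbon next to both: `CC[C@@H]1[N:3]([CH3:7])[CH2:8]1>>CC[C@@H]1[N+:3]([CH2-:7])=[CH:8]1.[H][H]`. Sorted by what happens to the bonds, this step stands with steps that start from one molecule, from two public data sets, recomputed at one level, in which likewise a hydrogen-hydrogen bond forms, two carbon-hydrogen bonds break and a carbon-nitrogen single bond becomes a double bond. Membership goes by the changing bonds and by which of them share an atom, not by what else the molecule bears; the largest member has 7 non-hydrogen atoms. The starting molecule is an aziridine, a three-membered ring of one nitrogen and two carbons. N3 is the ring nitrogen; it carries the methyl carbon C7, and it has three single bonds to carbon and no hydrogen. C7 bears three hydrogens, one of them H7. C8 is the ring methylene, bonded to N3 and to the ring carbon that holds the ethyl group, and it bears two hydrogens, one of them H8. The ring carbon with the ethyl group also bears one hydrogen. In this step the C7-H7 bond breaks and the C8-H8 bond breaks, so each of these two carbons gives up one hydrogen. H8 and H7 are joined by the new H8-H7 bond and leave as a hydrogen molecule, the second product. The other product is drawn with a double bond between N3 and C8 inside the ring, a formal positive charge on N3, and a formal negative charge on C7, which now bears two hydrogens, while C8 bears one. In this class one molecule passes through the saddle point; its barriers here are measured from the minimum at the reactant end of the path, at B3LYP-D3(BJ)/def2-SVP, gas phase, on that level's own geometries and harmonic frequencies. At absolute zero the vibrations still hold energy, the zero-point energy; its change up to the saddle point corrects the electronic barrier. A correction of -5.8 kcal/mol leads from this step's barrier of 80.7 kcal/mol in electronic energy to 74.9 kcal/mol with zero-point energy. 40 steps of the class are counted: their median correction is -6.0 kcal/mol, and four of five run from -6.4 kcal/mol to -5.3 kcal/mol; this step's correction lies inside that range. For a further step of the class: its electronic barrier less 6.0 kcal/mol, margin 0.7 kcal/mol: enough in at least four of five counted steps. Checked on this step itself: 74.7 kcal/mol from the rule, 74.9 kcal/mol from the calculation, a distance of 0.2 kcal/mol, inside the margin. With the geometries unchanged, a better level, ωB97M-V/def2-TZVP, gives this step an electronic barrier of 89.0 kcal/mol.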